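`O=c1o[cH:1][c:2](C(F)(F)F)[cH:4][cH:5]1.O=[N+]([O-])c1ccc([C:3]#[CH:7])cc1>>O=C1O[C@H:1]2[C:2](C(F)(F)F)=[CH:4][C@@H:5]1[CH:7]=[C:3]2c1ccc([N+](=O)[O-])cc1`

`O=c1o[cH:1][c:2](C(F)(F)F)[cH:4][cH:5]1.c1ccc([C:3]#[CH:7])nc1>>O=C1O[C@@H:1]2[C:2](C(F)(F)F)=[CH:4][C@H:5]1[CH:7]=[C:3]2c1ccccn1`

Taken from left to right as drawn, the one reaction is a Diels-Alder reaction of a 2-pyrone with an alkyne and so is the other.

The single change between the two structures is the group on C3: a 4-nitrophenyl group in the 4-nitrophenyl member, a 2-pyridyl group in the 2-pyridyl member. In both members the left-hand side holds two separate molecules. One is the same pyrone, a six-membered ring of the ring oxygen, the carbonyl carbon and C1, C2, C4 and C5; C1 is bonded to the ring oxygen, C5 to the carbonyl carbon, and C2 carries a trifluoromethyl group. The other is a terminal alkyne, with a hydrogen on C7 and the varied group on C3. The right-hand side of each reaction is one bicyclic molecule. Two bonds are new there, C5-C7 and C1-C3, and C1 and C5 are bridgeheads, joined by the ring oxygen and carbonyl carbon, by C2 and C4, and by C3 and C7. As drawn, no bond between two atoms is gone. C2-C1 and C5-C4 each drop to a single bond; C4-C2 rises to a double bond; C7-C3, triple on the left-hand side, is double on the right-hand side. The varied group stands on an atom whose bonds change, on both sides. On the left-hand side C3 is bonded to C7 and this group; on the right-hand side C1 is its third neighbour. In the 4-nitrophenyl group the nitro group stands on the ring carbon opposite the point of attachment to C3; in the 2-pyridyl group the ring nitrogen is next to the carbon bonded to C3.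

What is compared throughout is the electronic reaction energy at B3LYP-D3(BJ)/def2-SVP; lower means more negative or less positive, and a lower member is named only where the two differ by more than 1.0 kcal/mol; the four numbers rest on the structures optimised in the gas phase; one definition serves both members: right-hand side less left-hand side, taken between the separate, relaxed molecules of the two sides. For the reaction energy in the gas phase the calculation returns -38.7 kcal/mol for the 4-nitrophenyl member and -43.5 kcal/mol for the 2-pyridyl member; the two differ by 4.8 kcal/mol, with the 2-pyridyl member the lower. In a conductor-like polarizable continuum model of acetonitrile the reaction energy of the 4-nitrophenyl member is -38.3 kcal/mol and that of the 2-pyridyl member -41.1 kcal/mol: a difference of 2.8 kcal/mol, and the 2-pyridyl member lies lower. The difference, the 2-pyridyl member's reaction energy less the 4-nitrophenyl member's, is what a formal exchange would cost or give: the 2-pyridyl member's reaction forwards together with the 4-nitrophenyl member's backwards. Putting the conductor-like model of acetonitrile in place of the gas phase shifts the 4-nitrophenyl member's reaction energy by +0.4 kcal/mol and the 2-pyridyl member's by +2.4 kcal/mol; that takes the difference from -4.8 kcal/mol to -2.8 kcal/mol: a change of 2.0 kcal/mol. For 533 pairs from 315 reactions of the class, by size, reaction energies shift by 2.0 kcal/mol in the median and differences change by 0.5 kcal/mol; eight in ten differences change by no more than 0.9 kcal/mol; a lower member can be named in the gas phase in 414 pairs: in the conductor-like model of acetonitrile the same member is lower in 383, the other in none, and the call is too close in 31; that count includes this pair. On a further pair from this class, carry the difference in the gas phase over unchanged; eight times out of ten the difference in the conductor-like model of acetonitrile lies within 0.9 kcal/mol of that; the lower member stays the lower in 383 of 414 pairs that can be ranked; one reaction energy alone shifts by 2.0 kcal/mol in the median, at least double the 0.5 kcal/mol of a difference; agreement between the two settings is counted; the accuracy of the continuum model is a separate matter. The rule, applied to this pair, misses by 2.0 kcal/mol, outside the 0.9 kcal/mol allowed; the ranking is the same both times: the 2-pyridyl member lies lower in the gas phase and in the conductor-like model of acetonitrile.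

How often such an estimate holds was counted on some computed cases of the class; for further cases it may hold less often.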